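Start with what you can read off the drawing. Here are the two partners: `[cH:1]1[cH:3][n:7][n:6][cH:9][n:11]1` and `C[Si](C)(C)/[CH:10]=[CH:2]/C`. Take the alkene to begin with. Its double bond runs between C10 and C2; the trimethylsilyl group sits on C10, a methyl group sits on C2, and each of these two carbons also carries one hydrogen. Now the ring. It has six atoms, three carbons and three nitrogens. You will find N6 and N7 side by side. C3 has N7 as one neighbour and C1 as the other, and C9 has N6 as one neighbour and N11 as the other. Two ring atoms lie between C3 and C9 on either way round, and each of these carbons carries one hydrogen and no other group. The step as drawn joins the partners: `[cH:1]1[cH:3][n:7][n:6][cH:9][n:11]1.C[Si](C)(C)/[CH:10]=[CH:2]/C>>C[Si](C)(C)[C@H:10]1[C@H:9]2[N:6]=[N:7][C@H:3]([CH:1]=[N:11]2)[C@@H:2]1C`.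

The step drawn here, read from left to right, is a Diels-Alder reaction of an azine with an alkene.

Bond orders are Wiberg bond orders in the IAO basis and charges are IAO charges. Now read the two sides of the arrow against each other. Two bonds form, C3-C2 and C9-C10, so C2 and C10 come to bridge C3 and C9. The trimethylsilyl group stays on C10 and the methyl group stays on C2. You can see that C2-C10 drops to a single bond, and that N7-N6 and C1-N11 each rise to a double bond. C3-N7, N6-C9, C1-C3 and C9-N11 each drop to a single bond.

Now let us walk along the path. Unless something else is named, an energy here is an electronic energy at B3LYP-D3(BJ)/def2-SVP in the gas phase, and a barrier is counted from the complex of the two partners. The path has a single stage. Keep your eye on C3 and C2, and on C9 and C10. 24% into the stretch of the path in which the bonds change, the electronic energy at B3LYP-D3(BJ)/def2-SVP in the gas phase stands at 14.6 kcal/mol above the complex of the two partners; C3-C2 is 2.47 Å long (bond order 0.12), C9-C10 is 2.40 Å long (0.14).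

Where does the transition state lie? The transition state comes at 55% of the stretch of the path in which the bonds change. And how far have the two forming bonds come there? The two forming bonds have made 43% of their change in bond order at the transition state, on average: by that measure (under 40% early, over 60% late) it is central; where it lies on the way, in per cent of the stretch, is another measure. How high does it stand? The calculation gives a 20.9 kcal/mol barrier in electronic energy above the complex of the two partners at B3LYP-D3(BJ)/def2-SVP in the gas phase. Beside it stands a 22.1 kcal/mol barrier in electronic energy above the complex of the two partners at ωB97M-V/def2-TZVP//B3LYP-D3(BJ)/def2-SVP in the gas phase.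

Go back to C3 and C9 now, and to C2 and C10. 75% into the stretch of the path in which the bonds change, the electronic energy at B3LYP-D3(BJ)/def2-SVP in the gas phase stands at 14.7 kcal/mol above the complex of the two partners; C3-C2 is 1.94 Å long (bond order 0.66), C9-C10 is 1.88 Å long (0.70). The point at 75% of that stretch is not the path's end: its energy stands 22.5 kcal/mol above the minimum at the product end of the path. For the step as drawn, the calculation finds a reaction energy in electronic energy between the minima at the two ends of the path at B3LYP-D3(BJ)/def2-SVP in the gas phase that comes to -7.8 kcal/mol. B3LYP-D3(BJ)/def2-SVP puts this step's reaction energy too high: on the same geometries ωB97M-V/def2-TZVP gives -13.9 kcal/mol.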